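The bonds to be made in `C=CC[N+:4](=[CH2:3])[O-:2].C[C:6]#[C:8]C=O>>C=CC[N:4]1[CH2:3][C:6](C)=[C:8](C=O)[O:2]1` are C3-C6 and O2-C8. Nothing in the drawing breaks outright: C3-N4 drops to a single bond and C6-C8 drops to a double bond. The nitrone `C=CC[N+:4](=[CH2:3])[O-:2]` offers a chain of three atoms, C3, N4 and O2: a methylene carbon doubly bonded to a nitrogen, and that nitrogen singly bonded to an oxygen. N4 carries a formal plus charge and O2 a formal minus charge, and N4 also bears the allyl group. The alkyne `C[C:6]#[C:8]C=O` offers two atoms, C6 and C8, joined by a triple bond; C6 bears a methyl group and C8 a formyl group. The two ends of this alkyne differ, so its carbons can meet the ends of the three-atom chain in two ways. The product as drawn takes one of them: the methylene carbon C3 is joined to the methyl-bearing C6, and the oxygen O2 to the formyl-bearing C8. Reading round the product `C=CC[N:4]1[CH2:3][C:6](C)=[C:8](C=O)[O:2]1`, the sequence is N4, C3, C6, C8, O2 and back to N4, a ring of five atoms with its one carbon-carbon double bond between C6 and C8. Both formal charges are gone in this structure: N4 has three single bonds and O2 has two. The allyl group stays on N4, and its carbon-carbon double bond takes no part in the change as drawn; the same goes for the formyl group. Counting electron pairs round the ring, the drawing needs three to shift: a lone pair of O2 into the new bond to C8, one of the pairs between C6 and C8 into the new bond to C3, and the pair of the second bond between C3 and N4 onto N4. At the saddle point between these two drawings, the reacting atoms form a ring of five atoms.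

Energies are electronic, at B3LYP-D3(BJ)/def2-SVP; the barrier is counted from the complex of the two partners; each number in a solvent rests on single points at the gas-phase geometries and is set against the gas phase; 0.5 kcal/mol or less counts as about the same. The calculation gives a barrier of 12.0 kcal/mol in the gas phase. With the conductor-like model, acetonitrile raises the barrier by 0.5 kcal/mol; toluene raises it by 0.3 kcal/mol: both count as about the same as in the gas phase. With SMD, acetonitrile raises the barrier by 0.4 kcal/mol; toluene raises it by 0.3 kcal/mol: both count as about the same as in the gas phase. For each solvent the two continuum models, the conductor-like one and SMD, give barriers within 0.5 kcal/mol of each other. Charges are IAO charges. The labelled atoms are the methylene carbon C3, the nitrogen N4 and the oxygen O2 of the nitrone and the alkyne carbons C6 and C8; C3-C6 and O2-C8 form, C3-N4 drops to a single bond and C6-C8 drops to a double bond. Signs aside, the labelled atoms bear 0.27 e less charge at the transition state than at the reactant end of the path. In every 100 steps computed alike whose labelled atoms bear over 0.10 e less charge, signs aside, at the transition state, acetonitrile in the conductor-like model lowers the barrier in 31, raises it in 33 and leaves it about the same in 36: this step belongs to the 36 with about the same barrier; in SMD acetonitrile leaves this step's barrier about the same.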